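What has to be made and broken to carry out `[CH:4]#[N+:9][NH-:1].C1CC1[CH:8]=[CH2:3]>>C1CC1[C@@H:8]1[CH:4]=[N:9][NH:1][CH2:3]1`?

Two bonds have to be made, C4-C8 and N1-C3, and no bond is drawn as breaking outright. C8-C3 drops to a single bond, and the triple bond C4-N9 becomes a double bond. The step drawn here, read from left to right, is a 1,3-dipolar cycloaddition of a nitrile imine to an alkene. Now look at each molecule in turn. In `[CH:4]#[N+:9][NH-:1]`, C4 carries one hydrogen and is triply bonded to N9, which bears a formal positive charge; N1 carries one hydrogen and a formal negative charge. In `[CH2:3]=[CH:8]C1CC1`, C3 is a methylene end, and C8 carries one hydrogen and a cyclopropyl group, a three-membered ring. In `[CH:4]1=[N:9][NH:1][CH2:3][C@@H:8]1C1CC1` both formal charges are gone, and C4, N9, N1, C3 and C8 make up a five-membered ring with the cyclopropyl group on C8, which is a stereocentre as drawn.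

A barrier is counted from the separated molecules; the barriers told here are electronic energies, all at B3LYP-D3(BJ)/def2-SVP; no structure was relaxed in a solvent model: each such model acts on the gas-phase geometries as they are. In the gas phase this step's barrier is 6.8 kcal/mol; in a conductor-like polarizable continuum model of acetonitrile it is 9.1 kcal/mol: the change of medium shifts the barrier by +2.3 kcal/mol. Across the 217 steps counted in this class, the median of the shifts is +2.2 kcal/mol, and +1.4 kcal/mol to +3.0 kcal/mol is the span of eight in ten; this step is one of the counted; it lies within that span. With a further step of the class in view, add 2.2 kcal/mol to its barrier in the gas phase to estimate the one in the conductor-like model of acetonitrile, the margin being 0.8 kcal/mol (so far does the span reach from its median); the margin is on the shift alone, not on how true the continuum model is. With this step's own numbers the rule reads 6.8 kcal/mol plus 2.2 kcal/mol, or 9.0 kcal/mol; the calculation in the conductor-like model of acetonitrile gives 9.1 kcal/mol, so that 0.1 kcal/mol lies between the two, inside the margin; without the 2.2 kcal/mol of the rule the gap is 2.3 kcal/mol.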